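`C[S@@:2](=[O:7])[S:5][CH:6](c1cccnc1)c1cccnc1`

Two pyridine rings and a hydrogen, H6, sit on C6 of the reactant in `C[S@@:2](=[O:7])[S:5][CH:6](c1cccnc1)c1cccnc1>>C[S:2][OH:7].c1cncc([C:6](c2cccnc2)=[S:5])c1`, while a methyl group and a doubly bonded oxygen, O7, sit on S2. The step drawn here, read from left to right, is a syn elimination of a thiosulfinate over five centres, giving a thiocarbonyl compound and a sulfenic acid. Each pyridine ring is joined to C6 through a ring carbon with one carbon between it and the ring nitrogen. The reactant holds no other ring. S5 links C6 to S2, and the drawing specifies the configuration at S2. Along the chain, H6 on C6 and O7 on S2 have S5 between their two carrying atoms. H6 passes from C6 to O7: the H6-C6 bond breaks and the H6-O7 bond forms. The S5-S2 bond breaks as well, and that splits the molecule in two. At the saddle point the reacting atoms H6, C6, S5, S2 and O7 form a ring of five atoms. S2-O7 drops to a single bond, and C6-S5 rises to a double bond. The products are the sulfenic acid `C[S:2][OH:7]`, in which S2 bears the methyl group and O7, and O7 bears the former H6, and the thiocarbonyl compound `[S:5]=[C:6](c1cccnc1)c1cccnc1`, in which C6 bears the two pyridine rings and a double bond to S5.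

Counted from the reactant at its lowest located minimum: electronic energies, gas phase, geometries from B3LYP-D3(BJ)/def2-SVP throughout. 21.4 kcal/mol at M06-2X/def2-TZVP, 23.8 kcal/mol at ωB97M-V/def2-TZVP: this step's barrier moves by +2.4 kcal/mol between the two. In its class 96 steps are computed alike, median move +2.1 kcal/mol; eight of ten moves range from +1.8 kcal/mol to +2.2 kcal/mol: this step lies over the upper end of that span. The ωB97M-V/def2-TZVP barrier of a next step computed alike is estimated from its M06-2X/def2-TZVP barrier by adding the class's median, and 0.3 kcal/mol is the allowance: eight of ten or more of the steps counted came within the allowance. By themselves this step's two barriers differ by 2.4 kcal/mol; with the median added the sum reads 23.5 kcal/mol and misses by 0.3 kcal/mol: within the allowance; that allowance is the span's longer side from the median: a step can lie beyond the end nearer the median and within the allowance. None of the 96 steps counted is this step.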